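In `CC(C)C[C:3](=[O:6])[Si:1](C)(C)C>>CC(C)C[C:3][O:6][Si:1](C)(C)C` one bond has to be made, Si1-O6, and one has to be broken, Si1-C3. As drawn, from left to right, this step is a 1,2-shift of silicon from carbon to oxygen in an acylsilane. The reactant is an open-chain molecule with no ring in it and no formal charge. Its carbonyl carbon, C3, has three neighbours: O6 through a double bond, Si1 through a single bond, and the methylene end of an isobutyl group. C3 bears no hydrogen. O6 is a terminal atom, bonded to C3 alone. Si1 has four carbon neighbours: C3 and three methyl groups. Si1 and O6 are not bonded to each other in the reactant; the one link between them runs through C3. In the isobutyl group, the methylene joins C3 to a methine carbon that bears two methyl groups. None of the bonds in this group changes in the step, and none of the bonds from silicon to its three methyl groups changes either. The whole change lies among Si1, C3 and O6. In the same step, C3-O6 drops to a single bond. Reactant and product are isomers, and no formal charge is drawn on the product. What is new in the product, `CC(C)C[C:3][O:6][Si:1](C)(C)C`, is the Si1-O6 bond: O6 now bears both C3 and Si1, Si1 bears O6 in place of C3, and C3 is a carbene carbon with two neighbours, O6 and the methylene, and no hydrogen. Gas phase, electronic energies, barriers from the reactant at its lowest located minimum; the geometries come from B3LYP-D3(BJ)/def2-SVP. +0.7 kcal/mol: by so much this step's barrier moves from B3LYP/def2-SVP, 36.3 kcal/mol, to B3LYP-D3(BJ)/def2-SVP, 37.0 kcal/mol. Eight of ten of the 41 steps of its class computed alike show a move between +0.5 kcal/mol and +2.1 kcal/mol, with a median of +1.4 kcal/mol: this step lies inside that span. In eight of ten or more of these steps the class's median, added to the barrier at B3LYP/def2-SVP, gave the barrier at B3LYP-D3(BJ)/def2-SVP to within 0.9 kcal/mol: on a next step of the class computed alike allow for that much. This step's own sum, 37.7 kcal/mol, misses its barrier at B3LYP-D3(BJ)/def2-SVP by 0.7 kcal/mol: within the allowance; without the median added the miss is 0.7 kcal/mol; this step is one of the 41 steps counted.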